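The first reactant, `C[N+:4](=[CH2:2])[N-:7]C(=O)C(F)(F)F`, has a positively charged nitrogen, N4, that carries a methyl group and the methylene end C2. Its negatively charged neighbour N7 carries a trifluoroacetyl group, so a carbonyl carbon stands next to that nitrogen. The second reactant, `C1COC([C:3]#[CH:9])O1`, has a triple bond between C9, which bears one hydrogen, and C3, which bears a cyclic acetal with two ring oxygens. The two molecules combine as `C[N+:4](=[CH2:2])[N-:7]C(=O)C(F)(F)F.C1COC([C:3]#[CH:9])O1>>C[N:4]1[CH2:2][CH:9]=[C:3](C2OCCO2)[N:7]1C(=O)C(F)(F)F`.

The step drawn here, read from left to right, is a 1,3-dipolar cycloaddition of an azomethine imine to an alkyne.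

C2-C9 forms, N7-C3 forms, C3-C9 drops from a triple to a double bond, and C2-N4 drops to a single bond. The product contains a five-membered ring with two adjacent nitrogens, and the trifluoroacetyl group stays on one of them.

How high should the climb to that ring be? The forecaster reasoned that the trifluoroacetyl group should make the first reactant somewhat less reactive. It reasoned that the small terminal alkyne and its mildly withdrawing acetal should keep the orbital gap moderate. The forecaster expected the acyl group to raise the barrier slightly. It also expected the loss of delocalization in the dipole to add a little to the barrier. For the overall energy change, the forecaster reasoned that two sigma bonds should form at the cost of one alkyne pi bond and the weak pi system of the dipole. It expected the product's conjugated enamide to favour the ring further, and it concluded that the reaction should run downhill.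

Here the level is ωB97M-V/def2-TZVP//B3LYP-D3(BJ)/def2-SVP in the gas phase, energies are told in electronic energy and a barrier is measured from the complex of the two partners, save where something else is named. The calculation finds a 19.1 kcal/mol barrier at ωB97M-V/def2-TZVP//B3LYP-D3(BJ)/def2-SVP in the gas phase, in electronic energy, above the complex of the two partners. The blind forecast of 15.0 kcal/mol for the barrier in electronic energy above the complex of the two partners at ωB97M-V/def2-TZVP//B3LYP-D3(BJ)/def2-SVP in the gas phase proved 4.1 kcal/mol too low.

The same question can be put to other levels of theory. One set of structures, the saddle point and the minima on both sides as optimised at B3LYP-D3(BJ)/def2-SVP, gives a barrier in electronic energy above the complex of the two partners in the gas phase of 16.5 kcal/mol at B3LYP-D3(BJ)/def2-SVP, 14.7 kcal/mol at PBE0-D3(BJ)/def2-SVP, 15.0 kcal/mol at PBE0-D3(BJ)/def2-TZVP, 19.5 kcal/mol at ωB97X-D/def2-TZVP and 19.1 kcal/mol at ωB97M-V/def2-TZVP. Taking the geometry's own level as the reference, in electronic energy in the gas phase, the change from B3LYP-D3(BJ)/def2-SVP to PBE0-D3(BJ)/def2-SVP//B3LYP-D3(BJ)/def2-SVP lowers the barrier, counted from the complex of the two partners, by 1.8 kcal/mol. Likewise, in electronic energy in the gas phase, the change from B3LYP-D3(BJ)/def2-SVP to PBE0-D3(BJ)/def2-TZVP//B3LYP-D3(BJ)/def2-SVP lowers the barrier, counted from the complex of the two partners, by 1.5 kcal/mol. In the opposite direction, in electronic energy in the gas phase, the change from B3LYP-D3(BJ)/def2-SVP to ωB97X-D/def2-TZVP//B3LYP-D3(BJ)/def2-SVP raises the barrier, counted from the complex of the two partners, by 3.0 kcal/mol.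

The step leads to the ring through a reaction energy of -48.4 kcal/mol at ωB97M-V/def2-TZVP//B3LYP-D3(BJ)/def2-SVP in the gas phase, in electronic energy, between the minima at the two ends of the path. The geometry's own level gives a reaction energy of -47.7 kcal/mol at B3LYP-D3(BJ)/def2-SVP in the gas phase, in electronic energy, between the minima at the two ends of the path. The blind forecast of -48.0 kcal/mol for the reaction energy in electronic energy between the minima at the two ends of the path at ωB97M-V/def2-TZVP//B3LYP-D3(BJ)/def2-SVP in the gas phase proved 0.4 kcal/mol too high, which counts as a hit.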